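Here is today's step, so read it through slowly, from left to right: `C/[C:9](C1OCCO1)=[S+:5]\[O-:4].C[C:3]#[C:8]Br>>C[C@:9]1(C2OCCO2)[S:5][O:4][C:8](Br)=[C:3]1C`. Seeing only these structures, the forecaster thought of a three-atom unit running from C9 through S5 to O4 that would close onto the alkyne carbons C3 and C8. The step drawn here, read from left to right, is a 1,3-dipolar cycloaddition of a sulfine (a thiocarbonyl oxide) to an alkyne. Keep the names straight from here on: partner A is `C/[C:9](=[S+:5]\[O-:4])C1OCCO1`, which bears O4, S5 and C9, and partner B is `C[C:3]#[C:8]Br`, which bears C3 and C8.

What can you read off the drawing alone? Two new bonds must form, C9-C3 and O4-C8, and with them a ring of five atoms closes: C9, S5, O4, C8 and C3. C9-S5 drops to a single bond, and C3-C8 ends as the double bond of that ring. C9 carries a methyl group and a dioxolane ring, C3 carries a methyl group, and C8 carries the bromine.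

What did the forecaster make of those groups? The forecaster reasoned that the methyl and dioxolane groups on C9 would slow the approach at that end. The forecaster reasoned that O4 with its formal negative charge would be the nucleophilic end of the dipole. It reasoned that bromine would make C8 the more electrophilic end of the alkyne. The contact from O4 to C8 should then be the shorter of the two, and C9-C3 should stay noticeably longer.

How hard should the step be, then? The forecaster judged the sulfine a modest dipole and the halogenated alkyne a weak partner. It thought that the forming bonds would repay only part of the cost of losing triple-bond character and sulfine conjugation. And where on the path should the saddle point lie? The forecaster expected it to be central, close neither to the reactants nor to the finished ring.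

Keep those thoughts in mind while you turn to the calculation. The path runs in one stage, and its saddle point has a single imaginary frequency of 408i cm-1. How high is the climb to that point? What follows is electronic energy at ωB97M-V/def2-TZVP on geometries from B3LYP-D3(BJ)/def2-SVP in the gas phase wherever nothing else is named, with each barrier counted from the separated molecules. The calculation gives a barrier of 26.8 kcal/mol in electronic energy above the separated molecules at ωB97M-V/def2-TZVP//B3LYP-D3(BJ)/def2-SVP in the gas phase. The blind forecast of 19.0 kcal/mol for the barrier in electronic energy above the separated molecules at ωB97M-V/def2-TZVP//B3LYP-D3(BJ)/def2-SVP in the gas phase was 7.8 kcal/mol too low. The step as a whole comes out with a reaction energy of -54.9 kcal/mol in electronic energy between the separate, relaxed molecules of the two sides at ωB97M-V/def2-TZVP//B3LYP-D3(BJ)/def2-SVP in the gas phase.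

Next, look at the atoms at the saddle point. What separates the two carbons? The optimised structure has C9-C3 at 2.26 Å at the transition state. The forecast of 2.30 Å for C9-C3 was 0.04 Å too long, which counts as a hit. And the other contact, from oxygen to carbon? There you find O4-C8 at 2.17 Å. The forecast of 2.10 Å for O4-C8 was 0.07 Å too short, which counts as a hit. For scale, the finished ring has C9-C3 at 1.52 Å at the product end of the path and O4-C8 at 1.35 Å.

Which pair of frontier orbitals faces the smaller gap? The gap from the HOMO of partner A to the LUMO of partner B at B3LYP-D3(BJ)/def2-SVP, 6.9 eV, is larger than the gap from the HOMO of partner B to the LUMO of partner A at B3LYP-D3(BJ)/def2-SVP, 4.9 eV. Has charge moved from one partner to the other? Here we need a definition. By bond order is meant the Wiberg bond order in the IAO basis, by charge the IAO charge, at B3LYP-D3(BJ)/def2-SVP. The computed structure shows a net charge of -0.01 e on partner A at the transition state and a net charge of 0.01 e on partner B at the transition state.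

What about the bonds that are giving up order? The saddle point has a C9-S5 bond order of 1.30 at the transition state, a C3-C8 bond order of 2.39 and an S5-O4 bond order of 1.16. And the new bonds? The bond order of C9-C3 at the transition state, 0.32, and that of O4-C8, 0.28, are about the same. In the imaginary mode, of the stretching of the two forming bonds in the imaginary mode, C9-C3 makes up 51%. How far along are they, then? C9-C3 stands at 33% of its change in bond order at the transition state, and O4-C8 stands at 26% of its change in bond order. The two forming bonds have made 29% of their change in bond order on average. The blind forecast that the transition state would be central does not hold: the saddle point is early.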